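What the forecaster had in this case was limited: the structures, the bonds that change, the level of theory, the medium and the question put to it. It had no number of the calculation, neither an energy nor a length.

The step as drawn is `N#C[C:7]1=[C:9](C#N)[C@H:10]2[CH2:2][CH2:11][C@@H:6]1[CH:4]=[C:8]2Br>>N#C[c:7]1[c:9](C#N)[cH:10][c:8](Br)[cH:4][cH:6]1.[CH2:2]=[CH2:11]`. As drawn, from left to right, this step is a retro-Diels-Alder loss of an alkene from a bicyclooctadiene to an arene.

The reactant `N#C[C:9]1=[C:7](C#N)[C@H:6]2[CH:4]=[C:8](Br)[C@@H:10]1[CH2:2][CH2:11]2` contains a six-membered ring made of C10, C9, C7, C6, C4 and C8, and a two-carbon bridge, C2-C11, spans C10 and C6. Each of C7 and C9 bears a cyano group, C8 bears the bromine, and the ring has two drawn double bonds, C9-C7 and C4-C8. Two bonds break, C10-C2 and C6-C11. The bridge leaves as ethylene, `C=C`, and the six ring carbons remain in the arene `N#Cc1ccc(Br)cc1C#N`.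

The forecaster reasoned that two single bonds must stretch before the ring can collect its stabilisation as an arene. It argued that the driving force of the step and the cyano groups should pull the barrier down from the values of plain bicyclic frames. The cyano groups were thought to stabilise the developing diene-like electron distribution at the transition state. The bromine should have only a small influence. The forecaster judged that the stretching cost and these pulls should settle the height of the barrier.

For the geometry, the surroundings of the two breaking bonds differ: C10 is flanked by C9 and C8, and C6 by C7 and C4. The forecaster reasoned that this difference should leave C10-C2 slightly the longer of the two at the transition state. It pictured both bonds stretched to a geometry midway between the intact single bonds and full separation. It concluded that the transition state should be central.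

The calculation now takes over. The level is M06-2X/def2-TZVP//B3LYP-D3(BJ)/def2-SVP in the gas phase, the energies are given in electronic energy and a barrier is counted from the minimum at the reactant end of the path, unless something else is named. The saddle point of this step carries a single imaginary frequency of 533i cm-1. Its height comes to a barrier of 33.8 kcal/mol in electronic energy above the minimum at the reactant end of the path at M06-2X/def2-TZVP//B3LYP-D3(BJ)/def2-SVP in the gas phase. The blind forecast of 38.0 kcal/mol for the barrier in electronic energy above the minimum at the reactant end of the path at M06-2X/def2-TZVP//B3LYP-D3(BJ)/def2-SVP in the gas phase came out 4.2 kcal/mol too high. The step as a whole comes with a reaction energy of 1.1 kcal/mol in electronic energy between the minima at the two ends of the path at M06-2X/def2-TZVP//B3LYP-D3(BJ)/def2-SVP in the gas phase.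

The next question concerns the two breaking bonds. The intact reactant has C10-C2 measuring 1.57 Å at the reactant end of the path and C6-C11 measuring 1.57 Å. The optimised saddle structure has C10-C2 measuring 2.10 Å at the transition state; the forecast of 2.25 Å for C10-C2 came out 0.15 Å too long, which counts as a hit. Its partner appears as C6-C11 measuring 2.14 Å. The forecast of 2.20 Å for C6-C11 came out 0.06 Å too long, which counts as a hit.

The electronic side of the same structure comes next, and here charges are IAO charges and bond orders are Wiberg bond orders in the IAO basis, at B3LYP-D3(BJ)/def2-SVP. The ring carbons at the breaking bonds appear as C10 with a charge of -0.11 e at the reactant end of the path and C10 with a charge of -0.10 e at the transition state, then as C6 with a charge of -0.10 e at the reactant end of the path and C6 with a charge of -0.09 e at the transition state. On the bridge the calculation has C11 with a charge of -0.24 e at the reactant end of the path and C11 with a charge of -0.27 e at the transition state. Its other carbon appears as C2 with a charge of -0.23 e at the reactant end of the path and C2 with a charge of -0.26 e at the transition state.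

How far has each bond come at the saddle point? The breaking bonds show a bond order of 0.46 for C10-C2 and a bond order of 0.44 for C6-C11. The departing bridge has a bond order of 1.44 for C11-C2. In the ring, the two bonds drawn double in the reactant stand at a bond order of 1.47 for C9-C7 and a bond order of 1.62 for C4-C8. At C10 the ring bonds show a bond order of 1.17 for C10-C9 and a bond order of 1.20 for C10-C8. At C6 the optimised structure has a bond order of 1.18 for C7-C6 and a bond order of 1.22 for C6-C4.

Along the path the bonds change in one stage. Of the stretching of the two breaking bonds in the imaginary mode, C10-C2 makes up 54%. C10-C2 stands at 51% of its change in bond order at the transition state, and C6-C11 stands at 54% of its change in bond order. At the transition state, C6-C11 and C10-C2 are about equally far along. The two breaking bonds have made 53% of their change in bond order on average at the transition state. The blind forecast that the transition state would be central holds: the transition state is central.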